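Notes to self on this one. The forecaster saw the structures, the bonds that change, the level and the medium, and it saw no number from the calculation: no energy, no length, no bond order. So everything it said came from the drawing alone.

The step on the page is `[NH:5]=[NH:9].C/[N:3]=[CH:4]/C1CCC1>>C[NH:3][CH2:4]C1CCC1.[N:5]#[N:9]`. As drawn, from left to right, this step is a transfer of two hydrogens from cis-diimide to an imine. Partner A is `[NH:5]=[NH:9]`, which bears H9, N5, H5 and N9, and partner B is `C/[N:3]=[CH:4]/C1CCC1`, which bears N3 and C4.

Reading the drawing: N5 and N9 each carry one hydrogen, H5 on N5 and H9 on N9. In the imine, N3 carries a methyl group, and C4 carries one hydrogen and the cyclobutyl group. The cyclobutyl group is a four-membered carbon ring. Two bonds form, H5-C4 and H9-N3. Two bonds break, H5-N5 and N9-H9. C4-N3 is double on the left and single on the right, and N5-N9 is double on the left and triple on the right, where it stands as dinitrogen, the second product.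

The forecaster argued that the pull of forming dinitrogen should keep the barrier in check even with two bonds breaking at once. Compared with an unpolarized alkene, the polarized imine should lower the barrier somewhat. The forecaster pictured the imine with a basic nitrogen at N3 and an electrophilic carbon at C4. The forecaster expected H9 to move onto N3 like a proton and to be advanced at the transition state. It reasoned that H5 would go to C4 more like a hydride and would lag. H9-N3 should therefore be fairly short at the saddle point and H5-C4 notably longer. The forecaster concluded that the average over both transfers would give a central transition state.

Now the calculation. The path has a single stage. One convention to fix for the energies: what follows is electronic energy at ωB97M-V/def2-TZVP on geometries from B3LYP-D3(BJ)/def2-SVP in the gas phase wherever nothing else is named, with each barrier counted from the complex of the two partners. How high is the climb? The calculation arrives at a barrier of 11.9 kcal/mol in electronic energy above the complex of the two partners at ωB97M-V/def2-TZVP//B3LYP-D3(BJ)/def2-SVP in the gas phase. The blind forecast of 20.0 kcal/mol for the barrier in electronic energy above the complex of the two partners at ωB97M-V/def2-TZVP//B3LYP-D3(BJ)/def2-SVP in the gas phase came out 8.1 kcal/mol too high. The step as a whole comes with a reaction energy in electronic energy between the minima at the two ends of the path at ωB97M-V/def2-TZVP//B3LYP-D3(BJ)/def2-SVP in the gas phase that comes to -65.5 kcal/mol.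

What does it cost to bring each molecule into its saddle-point shape? The electronic distortion energy of partner A at B3LYP-D3(BJ)/def2-SVP in the gas phase, 10.5 kcal/mol, is larger than that of partner B, 5.4 kcal/mol. On the other side of the ledger stands an electronic interaction energy of -22.4 kcal/mol between the two distorted partners at the transition state at B3LYP-D3(BJ)/def2-SVP in the gas phase. Turning to the frontier orbitals, the gap from the HOMO of partner A to the LUMO of partner B at B3LYP-D3(BJ)/def2-SVP, 6.5 eV, is larger than the gap from the HOMO of partner B to the LUMO of partner A at B3LYP-D3(BJ)/def2-SVP, 5.2 eV.

A second convention, for everything on charge and bonding from here on: bond orders are Wiberg bond orders in the IAO basis and charges are IAO charges, at B3LYP-D3(BJ)/def2-SVP. Partner A has given up 0.07 e of charge at the transition state, and partner B has taken up 0.07 e of charge at the transition state.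

Now the geometry, beginning at the carbon. The optimised saddle point has H5-C4 at 1.67 Å at the transition state, on the way to H5-C4 at 1.12 Å at the product end of the path. The blind forecast of 1.55 Å for H5-C4 at the transition state came out 0.12 Å too short. At the imine nitrogen, the structure shows H9-N3 at 1.44 Å, heading for H9-N3 at 1.02 Å at the product end of the path. The blind forecast of 1.30 Å for H9-N3 at the transition state came out 0.14 Å too short.

What of the bonds on partner A? Their starting point is H5-N5 at 1.05 Å at the reactant end of the path and N9-H9 at 1.05 Å. H5-N5 at the transition state, 1.15 Å, and N9-H9, 1.17 Å, are about the same.

How far has the bonding changed at the saddle point? The new contacts carry a bond order of 0.20 for H5-C4 at the transition state and a bond order of 0.30 for H9-N3. The bond order of N9-H9 at the transition state, 0.61, is smaller than that of H5-N5, 0.70. Between the heavy atoms the calculation has a bond order of 2.20 for N5-N9 at the transition state and a bond order of 1.55 for C4-N3.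

Last, the progress of each bond. H5-C4 has covered 22% of the way to its product bond order, and H9-N3 has covered 29% of the way to its product bond order. On partner A, H5-N5 has covered 19% of the way to its product bond order, and N9-H9 has covered 30% of the way to its product bond order. N9-H9 and H9-N3 are about equally far along at the transition state. On average the four forming and breaking bonds stand at 25% of their change in bond order at the transition state. The blind forecast that the transition state would be central does not hold: the saddle point is early.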